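The starting molecule, `C/[N:6]=[C:2](N)/[CH:5]=[CH:7]/C`, is an open chain in which an amidine unit is joined to a propenyl group. N6 is the imine nitrogen; it carries a methyl group and is drawn with a double bond to C2. C2 also bears the free amino group and is linked by a drawn single bond to C5, the inner carbon of the alkene. C7 is the outer alkene carbon and carries the terminal methyl group. The four labelled atoms thus make up a chain of two double bonds with a single bond between them, with N6 at one end and C7 at the other. The product, `C[N:6]1[C:2](N)=[CH:5][CH:7]1C`, is a ring of four atoms.

Reading forward from the drawing, the two chain ends must meet: C7-N6 forms. Within the chain, C5-C7 drops to a single bond, C2-C5 rises to a double bond, and C2-N6 drops to a single bond. At the transition state the reacting atoms form a ring of four atoms. How far has each of these four bonds come at that point?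

Bond by bond, the Wiberg order (IAO basis, at B3LYP-D3(BJ)/def2-SVP) at the reactant end of the path, then at the transition state, then at the product end: C7-N6 0.06, 0.55, 0.94; C5-C7 1.87, 1.29, 1.00; C2-C5 1.04, 1.40, 1.66; C2-N6 1.70, 1.34, 1.06.

The next question concerns the atoms themselves. Each of the four keeps its substituents throughout: the methyl group on N6, the amino group on C2, a hydrogen on C5, a hydrogen and a methyl group on C7. What changes is the bonding around them. Which of them carries a different charge at the saddle point, and in which direction?

Atom by atom, the IAO charge, at B3LYP-D3(BJ)/def2-SVP, in e at the reactant end of the path, then at the transition state, then at the product end: C7 -0.08, 0.04, 0.03; C5 -0.18, -0.34, -0.34; C2 0.25, 0.23, 0.21; N6 -0.38, -0.33, -0.25.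

C5 is the inner alkene carbon, placed between C2 and C7 in the chain and in the ring alike; it takes no part in the new bond. In the calculation, among the labelled atoms C5 has become more negative by 0.16 e on the way to the transition state, more than any other. Its neighbour C7 is the carbon that becomes bonded to the nitrogen, and in the product it is the only saturated carbon of the ring. For this atom, among the labelled atoms C7 has become more positive by 0.12 e on the way to the transition state, more than any other. When along the path does this redistribution take place? On that point, most of the shift in charge on the labelled atoms is done by the transition state.

What remains is the height of the saddle point. The ring closure is computed to have a 46.5 kcal/mol barrier in electronic energy above the minimum at the reactant end of the path at ωB97M-V/def2-TZVP//B3LYP-D3(BJ)/def2-SVP in the gas phase.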